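`[CH3:5][OH:9].COC[C:1](c1ccc(C(F)(F)F)cc1)=[O:4]>>[CH2:5]=[O:9].COC[C@@H:1](c1ccc(C(F)(F)F)cc1)[OH:4]`

`[CH3:5][OH:9].COC[C:1](CC(C)C)=[O:4]>>[CH2:5]=[O:9].COC[C@H:1](CC(C)C)[OH:4]`

Read from left to right, both reactions drawn here are of one class: each is an uncatalysed transfer of two hydrogens from an alcohol to a carbonyl group.

In the 4-(trifluoromethyl)phenyl member and the isobutyl member alike, the alcohol is methanol, whose carbon C5 carries the hydrogen H5 and whose oxygen O9 carries the hydrogen H9. Alike too is the ketone's carbonyl group, with carbon C1 and oxygen O4, and the methoxymethyl group attached to C1. H5 passes from carbon to carbon: H5-C5 breaks and H5-C1 forms. H9 passes from oxygen to oxygen: O9-H9 breaks and H9-O4 forms. C5-O9 rises to a double bond, and C1-O4 drops to a single bond.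

The one group that differs stands directly on C1, an atom that gains a bond to the former H5. In the 4-(trifluoromethyl)phenyl member, this group is a benzene ring joined to C1 through one ring carbon, with a trifluoromethyl group para to that junction. In the isobutyl member, a methylene carbon is joined to C1, and that methylene is attached to a carbon bearing two methyl groups.

Methanol becomes formaldehyde in both reactions. The other product in each is a secondary alcohol, in which C1 bears the former H5, the hydroxyl oxygen O4, the methoxymethyl group and the group that differs; each is drawn with one configuration at C1.

Both media are asked on one set of geometries, optimised in the gas phase; no lower barrier is named where the two lie within 1.0 kcal/mol; the two barriers have one kind of zero: the separated molecules; all barriers here are electronic energies from one level, B3LYP-D3(BJ)/def2-SVP.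

The 4-(trifluoromethyl)phenyl member comes to a barrier of 23.6 kcal/mol in the gas phase, the isobutyl member to one of 22.3 kcal/mol, a gap of 1.3 kcal/mol with the isobutyl member as the lower.

In a conductor-like polarizable continuum model of acetonitrile the calculation gives 25.6 kcal/mol for the 4-(trifluoromethyl)phenyl member and 24.8 kcal/mol for the isobutyl member; with 0.8 kcal/mol between the two, the barriers are too close to call.

With the change of medium the 4-(trifluoromethyl)phenyl member's barrier moves by +2.0 kcal/mol and the isobutyl member's by +2.5 kcal/mol; the gap between the two, counted as the isobutyl member's barrier less the 4-(trifluoromethyl)phenyl member's, changes from -1.3 kcal/mol to -0.8 kcal/mol, by 0.5 kcal/mol.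

Across 250 counted pairs of 226 reactions in this class, a barrier's move has a median size of 2.4 kcal/mol, a gap's move one of 0.4 kcal/mol, and eight of ten gaps move by no more than 0.9 kcal/mol; the order that is called in the gas phase, in 136 pairs, stands in the conductor-like model of acetonitrile in 111, is turned round in none and is too close to call in 25; this pair is among those counted.

Should a further pair of this class come up, what the gap is in the gas phase serves as the estimate in the conductor-like model of acetonitrile, and 0.9 kcal/mol is what eight of ten keep within; the barriers themselves move at least twice as far: 2.4 kcal/mol in the median against 0.4 kcal/mol; the 0.9 kcal/mol comes from the spread of the gaps' moves and holds nothing of the error of the continuum model.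

For this pair the gap's move is 0.5 kcal/mol: within the 0.9 kcal/mol of eight in ten; the order of the two is called in the gas phase and too close to call in the conductor-like model of acetonitrile.

How often such an estimate holds was counted on some computed cases of the class; for further cases it may hold less often.

The gas-phase barriers are better taken from ωB97M-V/def2-TZVP, which on the same geometries gives 32.2 kcal/mol for the 4-(trifluoromethyl)phenyl member and 31.3 kcal/mol for the isobutyl member.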